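Which bonds have to be made and broken in `CCC[C@:8]1(c2ccccc2)[CH2:3][C:1](=O)[O:4]1>>CCC[C:8](c1ccccc1)=[O:4].O=[C:1]=[CH2:3]`? Two bonds break, C3-C8 and O4-C1, and no bond joins two atoms that are unbonded in the reactant.

As drawn, from left to right, this step is a [2+2] cycloreversion of a beta-lactone to a ketene and a carbonyl compound.

What is the reactant? `CCC[C@:8]1(c2ccccc2)[CH2:3][C:1](=O)[O:4]1` is a beta-lactone, a cyclic ester with a four-membered ring. Its ring runs from C8 to C3, on to C1, on to O4 and back to C8.

What sits at those ring atoms? C8 carries a propyl group and a phenyl group, and it is a stereocentre, drawn with one defined configuration. C3 is a methylene carbon with two hydrogens. C1 is the carbonyl carbon of the lactone, and O4 is the ring oxygen.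

What stands on the product side? There are two separate molecules. One is `CCC[C:8](=[O:4])c1ccccc1`, a phenyl propyl ketone, in which C8-O4 rises to a double bond. C8 is a stereocentre on the reactant side only; in the ketone it has three neighbours. The other is ketene, `[CH2:3]=[C:1]=O`, in which C3-C1 rises to a double bond. C1 there stands between two double bonds, one to C3 and one to the carbonyl oxygen.

Only the level of the energy changes: the geometries are those of B3LYP-D3(BJ)/def2-SVP; the energies are electronic, in the gas phase; a reaction energy is the difference between the separate, relaxed molecules of the two sides.

The reaction energy of this step is 19.7 kcal/mol at B3LYP/def2-SVP, 26.1 kcal/mol at B3LYP-D3(BJ)/def2-SVP: a shift of +6.4 kcal/mol.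

For this class (167 counted steps), the median shift is +5.4 kcal/mol, with eight of ten between +3.8 kcal/mol and +6.6 kcal/mol; this step, one of those counted, lies inside that span.

On a further step of the class, the reaction energy at B3LYP-D3(BJ)/def2-SVP is estimated as the one at B3LYP/def2-SVP plus 5.4 kcal/mol, allowing 1.6 kcal/mol, as far as that span reaches from the median; such a margin covers the move from one level to the other and says nothing of the error left at the second.

Worked on this step, 19.7 kcal/mol plus 5.4 kcal/mol makes 25.1 kcal/mol; the calculation at B3LYP-D3(BJ)/def2-SVP has 26.1 kcal/mol, a gap of 1.0 kcal/mol, inside the margin.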